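Two bonds have to be made in `Fc1cc(F)cc([C:4]#[N+:7][CH2-:1])c1.CN(C)C(=O)[C:3]#[N:6]>>CN(C)C(=O)[C:3]1=[N:6][CH2:1][N:7]=[C:4]1c1cc(F)cc(F)c1`: C4-C3 and C1-N6. C3-N6 and C4-N7 are drawn triple on the left and double on the right, and the two atoms of each stay joined. The step drawn here, read from left to right, is a 1,3-dipolar cycloaddition of a nitrile ylide to a cyano group. Partner A is `[CH2-:1][N+:7]#[C:4]c1cc(F)cc(F)c1`, which bears C1, C4 and N7, and partner B is `CN(C)C(=O)[C:3]#[N:6]`, which bears C3 and N6.

Look at what sits on the reacting atoms. C4 carries the difluorophenyl ring, C3 carries the carbonyl of the dimethylamide group, and C1 is a methylene end with two hydrogens. N7 links C1 to C4 in partner A. The product holds a five-membered ring.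

A drawing of this kind leaves several things open, and each has to be asked separately. Is there an intermediate on the way, or one saddle point between the two ends? How far apart are the reacting atoms at that point? How much bonding do the new links carry there? Which partner gives up electrons, and what does each pay in shape? How high is the climb, and where does the step end?

Start with the path. The saddle point has a single imaginary frequency of 304i cm-1, and the path has a single stage.

The geometry comes next. The optimised structure has lengths of 2.23 Å for C4-C3 and 2.36 Å for C1-N6 at the transition state. For comparison, the calculation has C4-C3 measuring 1.51 Å at the product end of the path and C1-N6 measuring 1.45 Å.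

Distances are one measure, and bonding is another. Here, by bond order is meant the Wiberg bond order in the IAO basis, by charge the IAO charge, at B3LYP-D3(BJ)/def2-SVP. The bond order of C4-C3 at the transition state, 0.27, and that of C1-N6, 0.23, are about the same. C4-C3 has covered 25% of the way to its product bond order at the transition state, and C1-N6 has covered 22% of the way to its product bond order. C4-C3 and C1-N6 are about equally far along at the transition state, with a synchronicity of 0.94 at the transition state. Where, then, does this point lie between the two ends? The two forming bonds have made 24% of their change in bond order on average at the transition state, and this is an early transition state.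

What of C3-N6 and C1-N7, whose computed order goes down along the path, although C1-N7 is drawn single on both sides? The same structure carries a bond order of 2.58 for C3-N6 at the transition state and a bond order of 1.51 for C1-N7.

Now the electrons. Partner A has given up 0.19 e of charge at the transition state, and partner B has taken up 0.19 e of charge at the transition state. The methylene end of partner A can be traced: the calculation places a charge of -0.26 e on C1 at the reactant end of the path, then a charge of -0.15 e on C1 at the transition state. On partner B, the nitrogen end shows a charge of -0.21 e on N6 at the reactant end of the path, then a charge of -0.28 e on N6 at the transition state.

How high is the climb? Unless something else is named, barriers are counted from the complex of the two partners and given in electronic energy, in the gas phase, at ωB97M-V/def2-TZVP//B3LYP-D3(BJ)/def2-SVP. The calculation gives a 9.2 kcal/mol barrier at ωB97M-V/def2-TZVP//B3LYP-D3(BJ)/def2-SVP in the gas phase, in electronic energy, above the complex of the two partners.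

What does it cost to bend each partner into shape? The electronic distortion energy of partner B at B3LYP-D3(BJ)/def2-SVP in the gas phase, 5.2 kcal/mol, is smaller than that of partner A, 13.5 kcal/mol. Next comes an electronic interaction energy of -21.1 kcal/mol between the two distorted partners at the transition state at B3LYP-D3(BJ)/def2-SVP in the gas phase.

Where does the step end? It closes with a reaction energy of -59.4 kcal/mol at ωB97M-V/def2-TZVP//B3LYP-D3(BJ)/def2-SVP in the gas phase, in electronic energy, between the minima at the two ends of the path.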